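`C[C@H:1]1[S:2][CH:7]=[C:9]1F`

A methyl group and one hydrogen sit on C1, one hydrogen sits on C7, and a fluorine atom sits on C9: `C[C@H:1]1[S:2][CH:7]=[C:9]1F>>C/[CH:1]=[C:9](\F)[CH:7]=[S:2]`. As drawn, from left to right, this step is a four-electron ring opening of a 2H-thiete. The reactant is a four-membered ring with one sulfur atom and one carbon-carbon double bond in it. S2 links C1 and C7 by single bonds, C7 is double-bonded to C9, and C9 is singly bonded to C1, the one stereocentre of the molecule. The S2-C1 bond breaks, and the ring opens to a chain. S2-C7 rises to a double bond, C9-C1 rises to a double bond, and C7-C9 drops to a single bond. In the product S2 ends the chain, bound to C7 alone, and C1 is an alkene carbon carrying the methyl group. Gas phase, electronic energies, barriers from the reactant at its lowest located minimum; the geometries come from B3LYP-D3(BJ)/def2-SVP. Between B3LYP-D3(BJ)/def2-SVP and ωB97M-V/def2-TZVP this step's barrier moves by +6.3 kcal/mol: from 22.6 kcal/mol to 28.9 kcal/mol. In its class 106 steps are computed alike, median move +6.3 kcal/mol; between +5.5 kcal/mol and +7.8 kcal/mol fall eight of ten moves: this step lies inside that span. For a next step computed alike, put the ωB97M-V/def2-TZVP barrier at the B3LYP-D3(BJ)/def2-SVP barrier plus the class's median, allowance 1.5 kcal/mol: eight of ten or more of the steps counted came within the allowance. Left as they are, this step's two barriers are 6.3 kcal/mol apart; the class's median added gives a sum of 28.9 kcal/mol, 0.0 kcal/mol away: within the allowance. This step belongs to the 106 steps counted.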